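The question is which bonds change in `C[N:4](C)[C@@:8]1(CC2CCCC2)[N:9]=[N:6]1>>C[N:4](C)[C:8]CC1CCCC1.[N:9]#[N:6]`, how high the barrier of this step is, and what margin a further reaction of its class calls for. C8 is the carbon at the centre of the change, and two groups sit on it beyond its ring bonds. One is a dimethylamino group, bonded through N4, with two methyl groups on that nitrogen. The other is a cyclopentylmethyl group: a methylene carbon bonded directly to C8, and on that methylene a saturated ring of five carbons. The other two bonds of C8 go to N6 and N9. These two nitrogens are joined to each other by a double bond, and C8, N6 and N9 make up a three-membered ring. C8 carries no hydrogen, N6 and N9 carry no substituent beyond the ring, and no atom in the drawn molecule bears a formal charge.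

As drawn, from left to right, this step is a loss of dinitrogen from a diazirine to a carbene.

Two bonds break, C8-N9 and C8-N6. Both belong to the three-membered ring, so that ring is gone in the products. No new bond is drawn between two atoms that were apart in the reactant, and one molecule on the left gives two on the right. The N4-C8 bond is drawn as a single bond in both structures. The two methyl groups, the methylene carbon and the ring of five carbons have no bond among those that change, and no hydrogen changes its place. N9 and N6 stay bonded to each other and make up the small product, `[N:9]#[N:6]`, where N9-N6 is a triple bond; in the diazirine it is a double bond. What is new in the other product, `C[N:4](C)[C:8]CC1CCCC1`, is C8, which now bears just two groups, the dimethylamino group through N4 and the methylene carbon.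

B3LYP-D3(BJ)/def2-SVP for energies, geometries and harmonic frequencies alike, an ideal gas at 298.15 K and 1 atm; in this class one molecule passes through the saddle point, and barriers count from the reactant at its lowest located minimum. From electronic to Gibbs free energy a barrier adds three changes: zero-point energy, thermal enthalpy, and entropy times minus the temperature. A correction of -1.7 kcal/mol leads from 17.2 kcal/mol in electronic energy to 15.5 kcal/mol in free energy. One molecule keeps its translation and nearly all its rotation: the entropy term alone comes to -0.3 kcal/mol. 53 reactions counted for the class: a median correction of -2.1 kcal/mol, four in five between -2.8 kcal/mol and -1.3 kcal/mol; here it lies inside that range. For a further reaction of the class: its electronic barrier less 2.1 kcal/mol, margin 0.8 kcal/mol: enough in at least four of five counted reactions. Here: 17.2 kcal/mol less 2.1 kcal/mol leaves 15.1 kcal/mol, against 15.5 kcal/mol computed: 0.4 kcal/mol apart, inside the margin.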